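`[H]/N=[CH:7]\[O:1]O[C:9](C)=[O:3]`

Which bonds have to be made and broken among C7, C9, O1 and O3? Take the reaction as drawn: `[H]/N=[CH:7]\[O:1]O[C:9](C)=[O:3]>>[H]/N=[CH:7]\[O:3][C:9]1(C)O[O:1]1`. What changes in this step is this: two carbon-oxygen bonds form, a carbon-oxygen bond breaks and a carbon-oxygen double bond becomes a single bond; the class of this step holds steps that start from one molecule, taken from two public data sets and computed anew, that share one pattern of such changes with it. Of a structure only the changing bonds, and which of them have an atom in common, decide on membership; 10 non-hydrogen atoms is the largest member's size.

Start with the reactant, a single open chain. C7 carries one hydrogen and a double bond to a nitrogen, and that nitrogen carries a hydrogen of its own. C7 is also singly bonded to O1, O1 is bonded to a second oxygen, and that oxygen is bonded to C9. What does C9 bear? You find a methyl group and a double bond to O3.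

Now take the changes one at a time. C7-O1 breaks and C7-O3 forms, which means C7 exchanges one oxygen for another. C9-O1 forms, and C9-O3 drops to a single bond. What do the reacting atoms look like on the way? At the saddle point, C7, O1, C9 and O3 form a ring of four atoms.

What is new in the product? You now have a ring of three atoms, made up of C9, O1 and the oxygen next to O1. O3 now links C7 and C9 through single bonds, and C9 bears four single bonds: one to the methyl group, one to O3 and one to each ring oxygen.

The two barriers are taken from the minimum at the reactant end of the path; one level serves throughout, B3LYP-D3(BJ)/def2-SVP in the gas phase, for geometries and harmonic frequencies too; in this class one molecule passes through the saddle point. No vibration is ever at rest; what all of them keep at absolute zero is the zero-point energy, and its change enters the barrier. -2.4 kcal/mol: that is the correction of this step, whose barrier is 67.5 kcal/mol in electronic energy and 65.1 kcal/mol with zero-point energy. -1.8 kcal/mol is the median correction over 65 of the class's steps, and -3.2 kcal/mol to -1.1 kcal/mol holds four in five of them; the step told here lies inside that range. A margin of 1.4 kcal/mol around the electronic barrier less 1.8 kcal/mol took in at least four in five of these steps: keep it for a further step. For this step the median correction gives 65.7 kcal/mol, the computed barrier 65.1 kcal/mol: a gap of 0.6 kcal/mol, inside the margin.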